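`Cc1ccc([C@@H]2CN(C)C[C@H]2[C:2](c2ccccc2F)=[O:1])cc1.[FeH2:3]<-1<-2(<-[P:8](C)(CC[NH:9]1CC[P:7]2(C)C)C)<-[C-]#[O+]`

Start with the organic partner, a ketone. Its carbon C2 carries O1 and a fluorophenyl ring, and C2 is bonded to a pyrrolidine ring whose neighbouring carbon bears a methylphenyl group and whose nitrogen bears a methyl group. Now you can look at the whole step, the ketone beside an iron pincer hydride: `Cc1ccc([C@@H]2CN(C)C[C@H]2[C:2](c2ccccc2F)=[O:1])cc1.[FeH2:3]<-1<-2(<-[P:8](C)(CC[NH:9]1CC[P:7]2(C)C)C)<-[C-]#[O+]>>Cc1ccc([C@@H]2CN(C)C[C@H]2[C@@H:2](c2ccccc2F)[O-:1])cc1.[FeH+:3]<-1<-2(<-[P:7](C)(C)CC[NH:9]2CC[P:8]1(C)C)<-[C-]#[O+]`. What happens here is the shift of a hydride from a pincer complex of iron to a carbonyl group, as far as the ion pair. Are the partners apart before the step? The two molecules form one complex at the start. Behind the coordinates and energies stands the neural network potential OrbMol v2. What sits on the metal? The ligands on Fe3 at the start include carbon monoxide and an amine pincer with two dimethylphosphino arms. The pincer holds Fe3 through P7, N9 and P8, each arm running from N9 over an ethane bridge to its phosphorus. Fe3 also carries the hydrides H3a and H3b, and H9 sits on N9. Which atoms move? By the drawing, C2-H3b forms while Fe3-H3b breaks. In the drawn end, O1 carries a negative charge, Fe3 a positive one, and C2 has become a stereocentre bearing the former H3b. What does the drawing leave open? Does H3b part from the metal completely? Though it is not drawn, at the end H3b is still held by Fe3 as well. Where does H9 go, and do the ions separate? At the end H9 is still on N9 and holds O1, and the two ions lie together as a pair. Now follow the shape along the step. What of the lengths before the step and after the step? No bond lengths are given for the start and the end, as too few were checked. Take the moving hydride first. C2-H3b comes to 1.64 Å at the transition state, and at the transition state Fe3-H3b reads 1.67 Å. Next, look at the carbonyl group and H9. At the saddle point O1-C2 reads 1.25 Å, and O1···H9 measures 1.94 Å at the saddle point. N9-H9 stands at 1.03 Å at the transition state. Last come the other ligands on the metal. Fe3-H3a is 1.54 Å in the transition structure, and at the transition state Fe3-N9 reads 2.07 Å. Fe3-P8 is 2.20 Å at the transition state, and Fe3-P7 reads 2.18 Å at the saddle point. OrbMol v2 imitates ωB97M-V/def2-TZVPD, and a small network taught at this level on similar steps corrected the electronic energies. Which spin state applies? All three points were computed with paired spins, as a singlet. How high does the barrier lie, then? Counting starts at the starting minimum, with gas-phase electronic energy. The step passes through a saddle point 6.2 kcal/mol above the start. A single arrangement and conformer of the partners was followed, and a lower one may exist. Uphill or downhill overall? The end lies 1.7 kcal/mol above the start. Zero-point energy is missing from the electronic energies, while a hydrogen moves in this step. This is a single step of the cycle, from a complex taken as already formed.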